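The step `CO[C:4]1=[CH:2][C@@H:5](C)[C:8](=O)[O:9][CH2:1]1>>CO[C:4](/[CH:2]=[CH:5]/C)=[CH2:1].O=[C:8]=[O:9]` has to break two bonds, C5-C8 and C1-O9, and the drawn structures show no bond forming between atoms that were apart. The step drawn here, read from left to right, is a retro-hetero-Diels-Alder loss of carbon dioxide from a 3,6-dihydro-2-pyranone to a diene.

What is the reactant? It is `CO[C:4]1=[CH:2][C@@H:5](C)[C:8](=O)[O:9][CH2:1]1`, a six-membered ring of five carbons and one oxygen, read round as C4, C2, C5, C8, O9, C1. The ring holds one carbon-carbon double bond, C4-C2, and one ester group, in which C8 carries a carbonyl oxygen outside the ring and is joined to the ring oxygen O9.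

What sits at each reacting atom? C4 bears a methoxy group. C2 bears one hydrogen. C5 is the stereocentre of the ring; it bears one hydrogen and a methyl group and is joined to C8. C1 is a methylene carbon between C4 and O9.

Which bonds change their order? C5-C2 rises to a double bond, and C4-C1 rises to a double bond. C2-C4 drops to a single bond. O9-C8 rises to a double bond.

What comes out? Two molecules, `[CH2:1]=[C:4](/[CH:2]=[CH:5]/C)OC` and `O=[C:8]=[O:9]`, and the ring is gone. The open chain is a diene with a methylene end at C1 and the methoxy group still on C4. Its new C2-C5 double bond is drawn trans, and C5 is a stereocentre no longer. C8 and its two oxygens make up carbon dioxide.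

Geometries from B3LYP-D3(BJ)/def2-SVP; on them electronic energies in the gas phase, barriers from the reactant at its lowest located minimum. From M06-2X/def2-TZVP to ωB97M-V/def2-TZVP this step's barrier goes from 50.9 kcal/mol to 49.5 kcal/mol: by -1.4 kcal/mol. In its class, 476 steps computed alike, the same change comes to -1.4 kcal/mol in the median and to between -1.8 kcal/mol and -0.9 kcal/mol in eight of ten: this step lies inside that span. What to allow for on a next step of this class computed alike: 0.5 kcal/mol around the barrier at M06-2X/def2-TZVP with the class's median added, as in eight of ten or more of these steps. For this step too the sum came within the allowance: 49.5 kcal/mol, 0.0 kcal/mol from its barrier at ωB97M-V/def2-TZVP.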